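In `C/[N+:1]([O-:4])=[CH:7]/c1ccccc1F.C[C:9]#[CH:5]>>C[N:1]1[O:4][C:9](C)=[CH:5][C@@H:7]1c1ccccc1F` two bonds have to be made, C7-C5 and O4-C9, and none has to be broken outright. What gives way is multiple bonding: C7-N1, a double bond in the nitrone, drops to a single bond, and C5-C9, the triple bond of propyne, drops to a double bond. N1-O4 is drawn as a single bond on both sides of the arrow, yet its atoms differ in formal charge: in the reactant N1 carries the positive charge and O4 the negative one, and in the product both are neutral. The nitrone offers a chain of three atoms, O4, N1 and C7, with N1 between the two ends. N1 also bears a methyl group, while C7 bears one hydrogen and a phenyl ring with a fluorine ortho to the attachment. In propyne, C5 is the terminal carbon with its hydrogen and C9 is the inner carbon with the methyl group. The pairing as drawn joins C7 to the terminal C5 and O4 to the methyl-bearing C9, which places that methyl group on the ring carbon next to oxygen. Counting round the product gives N1, O4, C9, C5, C7 and back to N1: a five-membered ring with one carbon-carbon double bond, C5-C9. C7, doubly bonded in the nitrone, ends with four single bonds, to N1, C5, the aryl ring and hydrogen, and it is a stereocentre, drawn with one configuration. At the saddle point the reacting atoms form a ring of five atoms, N1, O4, C9, C5 and C7. How high is the barrier to reaching that arrangement?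

Each number in a solvent rests on single points at the gas-phase geometries, in electronic energy at B3LYP-D3(BJ)/def2-SVP, and is set against the gas phase; the barrier is counted from the complex of the two partners; up to 0.5 kcal/mol counts as about the same. The calculation finds a barrier of 19.5 kcal/mol in the gas phase. In acetonitrile the conductor-like model raises the barrier by 1.8 kcal/mol and SMD raises it by 1.5 kcal/mol. In toluene the conductor-like model raises the barrier by 1.0 kcal/mol and SMD raises it by 0.8 kcal/mol. Acetonitrile leaves the barrier 0.8 kcal/mol above where toluene leaves it, both in the conductor-like model. By charge is meant the IAO charge. The labelled atoms are N1, O4 and C7 of the nitrone and C5 and C9 of propyne: C7-C5 and O4-C9 form between them, C7-N1 drops to a single bond, C5-C9 drops to a double bond, and N1-O4 is drawn single on both sides. Signs aside, the labelled atoms bear 0.19 e less charge at the transition state than at the reactant end of the path. Of every 100 steps computed alike whose labelled atoms bear over 0.10 e less charge, signs aside, at the transition state, acetonitrile in the conductor-like model lowers the barrier in 31, leaves it about the same in 36 and raises it in 33: this step is one of the 33 with the higher barrier; in SMD acetonitrile raises this step's barrier.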